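How high is the barrier when this iridium complex hands hydrogen to an aldehyde? Begin with the drawing, where a benzofuran aldehyde bearing methoxy and methyl groups meets an iridium complex: `COc1ccc2oc(C)c([CH:1]=[O:4])c2c1.[IrH+:3]<-1<-2<-3<-4<-5(<-[cH]6[cH-]1[cH]2[cH]3[cH]46)[O:5]CC[NH:6]5C>>COc1ccc2oc(C)c([CH2:1][OH:4])c2c1.[Ir+:3]1<-2<-3<-4<-5([N:6](C)CC[O:5]1)<-[cH]1[cH]2[cH]5[cH]4[cH-]13`

The step is the reduction of a carbonyl group by an iridium hydride and the amine bound beside it. An arrow in the drawing marks a ligand atom that lends electrons to the metal, and arrows from neighbouring carbons stand together for one side-on hold. In the starting complex Ir3 holds cyclopentadienyl and an amino alkoxide. On that metal H3 sits on Ir3 and H6 on N6, which also carries a methyl group and is joined to O5 by an ethylene chain. In the aldehyde, C1 carries O4 and hangs on the furan ring, next to the ring carbon with the methyl group. The charges drawn on the metal and on its ring cancel, and the complex is neutral. At the start and at the end the two molecules form one complex. Behind coordinates and energies stands OrbMol v2, a neural network potential. As the drawing has it, C1-H3 and O4-H6 form, and Ir3-H3 and N6-H6 break.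

The forecaster saw the structures, the type of step, the method and a remark on the start, but no number. The forecaster took the hydride H3 and the acidic proton H6 as a pair, with the aldehyde docking through a hydrogen bond from H6 to O4 and C1 brought near the hydride. It pictured one concerted but uneven outer-sphere transfer, the hydride leading and the proton following, because the polarised bond to H6 needed little stretching until charge built on O4. It judged that the alkoxide arm, a strong donor, made the hydride more nucleophilic, and that the small, unsubstituted ring and the lone methyl on N6 left the approach open. Against this it set the electron-rich fused oxygen ring, helped by the methoxy group, which donated into the carbonyl and made C1 less electrophilic, while the neighbouring ring methyl crowded it a little; as the start was a bound minimum, the docking gain also counted in the barrier. For the end, it weighed the new carbon-hydrogen and oxygen-hydrogen bonds against lost carbonyl conjugation and an unsaturated metal, which donation from the amido and alkoxide partly repaired, with the new hydroxyl free to hydrogen-bond to O5 or N6, and it settled on a mildly uphill step. It reasoned that such a step pointed to a somewhat late saddle point, with the bond from C1 to H3 still well above its final length and the metal-hydride bond only moderately stretched.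

Now turn to the calculation. OrbMol v2 imitates ωB97M-V/def2-TZVPD; a small network trained at this level on similar steps corrected its electronic energies. The electronic energies contain no zero-point energy, while a hydrogen moves in this step. Gas-phase electronic energy is meant, counted from the first minimum. The answer to the opening question is a 20.2 kcal/mol barrier. The start is one located arrangement of the partners, in one conformer, which need not be the lowest. The guess of 10.0 kcal/mol for the barrier was 10.2 kcal/mol too low. The step ends 2.5 kcal/mol above its start, and the guess for the end minus the start, 4.0 kcal/mol, proved 1.5 kcal/mol too high.

Next come the atoms themselves. At the saddle point the hydride lies nearer to carbon than to the metal but still bridges both, and the proton is on the move. Ir3-H3 moves from 1.59 Å in the reactant form to 1.95 Å at the saddle, and for Ir3-H3 at the transition state the guess came to 1.73 Å, 0.22 Å too short. C1-H3 passes from 1.21 Å in the transition structure to 1.10 Å in the product form, and the guess for C1-H3 at the saddle point, 1.50 Å, ended up 0.29 Å too long. Then follow the other hydrogen. In the reactant form N6-H6 is 1.02 Å, at the transition state 1.17 Å. The saddle-point length of O4-H6 is left out, as the method fixes it less well. In the product form O4-H6 stands at 0.98 Å. The carbonyl group and the chelate complete the picture. O4-C1 is 1.22 Å in the reactant form, 1.33 Å at the transition state and 1.42 Å in the product form. Ir3-N6 goes from 2.15 Å through 2.09 Å at the transition state to 1.97 Å, and Ir3-O5 moves from 2.05 Å in the reactant form to 1.98 Å at the saddle and to 1.94 Å in the product form. Each travelling hydrogen sits between its partners: the angle Ir3-H3-C1 is 155° in the transition state, and the angle N6-H6-O4 is 170° in the transition state. The other steps of the cycle were left out.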